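`C=C/[CH:6]=[CH:5]\[CH:1]=[CH:4]/[CH2:7]OC(C)C>>C=C[CH2:6]/[CH:5]=[CH:1]\[CH:4]=[CH:7]\OC(C)C`

`C=C/[CH:6]=[CH:5]\[CH:1]=[CH:4]/[CH2:7]C1CCC1>>C=C[CH2:6]/[CH:5]=[CH:1]\[CH:4]=[CH:7]\C1CCC1`

Each of the two reactions drawn here, read from left to right, is a [1,5]-sigmatropic hydrogen shift.

The single change between the two structures is the group on C7: the isopropoxy member carries an isopropoxy group, joined through its oxygen atom, and the cyclobutyl member carries a cyclobutyl group, joined through a carbon atom of its four-membered ring. Apart from that group, both reactants are the same open chain of seven carbon atoms with three conjugated double bonds, one of them in a terminal vinyl group. C7 is the saturated end of the chain and carries H7 and a second hydrogen. In both reactions the H7-C7 bond breaks and the H7-C6 bond forms, and H7 passes between the two ends of the five-carbon stretch C7, C4, C1, C5, C6. Along that stretch, C7-C4 rises to a double bond, C1-C5 rises to a double bond, C4-C1 drops to a single bond and C5-C6 drops to a single bond. The varied group sits directly on a reacting atom: C7 belongs to the breaking bond. Each product has C6 as a saturated carbon between the vinyl group and C5, a conjugated pair of double bonds running from C5 to C7, and C7 carrying its isopropoxy or cyclobutyl group and one hydrogen.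

A barrier means, for both members, the height above the reactant at its lowest located minimum; all barriers here come from one level, B3LYP-D3(BJ)/def2-SVP, in the gas phase; which barrier is the lower is said only for gaps over 1.0 kcal/mol; both kinds of energy are computed on one set of geometries, optimised at B3LYP-D3(BJ)/def2-SVP, with the harmonic frequencies from there; for the free energies every molecule counts as an ideal gas at 1 atm and 298.15 K. In electronic energy one finds a barrier of 34.6 kcal/mol for the isopropoxy member and of 39.7 kcal/mol for the cyclobutyl member; between the two lies a gap of 5.1 kcal/mol, the isopropoxy member being the lower. The barriers in free energy are 33.0 kcal/mol for the isopropoxy member and 37.6 kcal/mol for the cyclobutyl member, a gap of 4.6 kcal/mol with the isopropoxy member as the lower. The isopropoxy member's barrier moves by -1.6 kcal/mol from electronic energy to free energy, the cyclobutyl member's by -2.1 kcal/mol; the gap between the two, counted as the cyclobutyl member's barrier less the isopropoxy member's, changes from +5.1 kcal/mol to +4.6 kcal/mol, by 0.5 kcal/mol. Across 243 counted pairs of 139 reactions in this class, a gap moves by 0.3 kcal/mol in the median where a barrier moves by 1.7 kcal/mol (sizes alone), and by 0.7 kcal/mol or less in eight pairs of ten; of the 113 pairs with a called gap in electronic energy the order is the same in free energy for 102, the other way round for none and too close to call for 11; the class's count takes in this pair too. When a further pair of the class is taken up, take the gap in electronic energy as the estimate of the gap in free energy, usually to within 0.7 kcal/mol; against a gap's 0.3 kcal/mol, a barrier's own median move is 1.7 kcal/mol: twice as much or more; these numbers leave aside how near the harmonic treatment comes to the truth. This pair's own move of the gap, 0.5 kcal/mol, lies within the 0.7 kcal/mol that covers eight cases of ten; the order of the two holds, with the isopropoxy member the lower in electronic energy as in free energy.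

How often such an estimate holds was counted on some computed cases of the class; for further cases it may hold less often.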